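Which bonds change between the labelled atoms in `CCCc1ccccc1[C:8]1=[CH:7][C:4](=[O:9])[C:6](=[O:10])[O:5]1>>CCCc1ccccc1[C:8]([CH:7]=[C:4]=[O:9])=[O:5].[C-:6]#[O+:10]`, and what barrier belongs to this step?

The step drawn here, read from left to right, is a loss of carbon monoxide from a furan-2,3-dione to an alpha-oxoketene.

C8 carries an aryl group: a benzene ring with a propyl chain on the ring carbon next to the point of attachment. The same C8 is singly bonded to the ring oxygen O5 and doubly bonded to C7, which bears one hydrogen. C4 is bonded to C7 and to C6 and bears O9 as a carbonyl oxygen. C6 bears O10 as a carbonyl oxygen and is also joined to O5. The reactant `CCCc1ccccc1[C:8]1=[CH:7][C:4](=[O:9])[C:6](=[O:10])[O:5]1` is therefore one molecule with a ring of five atoms, running C8, C7, C4, C6, O5, and its two carbonyl groups stand on neighbouring ring atoms. The benzene ring and the propyl chain carry no labels, and none of their bonds is among those that change.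

Two bonds break, O5-C6 and C6-C4, and these are the two ring bonds of C6. C6 departs with O10 as carbon monoxide, `[C-:6]#[O+:10]`, and C6-O10 rises to a triple bond. On the remaining chain of atoms, O5-C8 rises to a double bond, C7-C8 drops to a single bond and C4-C7 rises to a double bond. C4-O9 is drawn double on both sides. What remains is the open chain `CCCc1ccccc1[C:8](=[O:5])[CH:7]=[C:4]=[O:9]`: C8 now bears the aryl group and O5 as a carbonyl oxygen, and C4, with two double bonds, is the ketene carbon between C7 and O9.

B3LYP-D3(BJ)/def2-SVP, gas phase, for energies, geometries and harmonic frequencies alike; in this class one molecule passes through the saddle point, and both barriers count from the reactant at its lowest located minimum.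

The energy that vibrations keep at absolute zero, the zero-point energy, differs between starting point and saddle point: that difference is added.

In electronic energy 28.2 kcal/mol, with zero-point energy 25.5 kcal/mol: this reaction's correction comes to -2.7 kcal/mol.

Over 313 counted reactions of the class: a median of -2.8 kcal/mol, -3.0 kcal/mol to -2.5 kcal/mol for four in five.

Taking 2.8 kcal/mol off the electronic barrier of each of these reactions gave the one with zero-point energy to within 0.3 kcal/mol in at least four cases in five: the margin to keep.

28.2 kcal/mol less 2.8 kcal/mol leaves 25.4 kcal/mol; computed: 25.5 kcal/mol; the gap, 0.1 kcal/mol, lies inside the margin.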